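Look at the groups on the reacting atoms in `CC(C)O[C:9](=[O:10])[CH:2]=[C:4]=[O:8].C[C:3](C(F)(F)F)=[O:6]>>CC(C)O[C:9]1=[CH:2][C:4](=[O:8])[O:6][C@@:3](C)(C(F)(F)F)[O:10]1`. The ketene carbon C4 carries only O8 and C2, and C2 carries one hydrogen. Next to C2 stands the ester carbon C9, which bears the carbonyl oxygen O10 and an isopropoxy group. In the other molecule, C3 is the carbonyl carbon, and it carries O6, a methyl group and a trifluoromethyl group.

The step drawn here, read from left to right, is a [4+2] cycloaddition of an alpha-oxoketene with a carbonyl compound to a 1,3-dioxin-4-one.

The partners are the ketene ester `CC(C)O[C:9](=[O:10])[CH:2]=[C:4]=[O:8]` and the ketone `C[C:3](=[O:6])C(F)(F)F`, and the product is `CC(C)O[C:9]1=[CH:2][C:4](=[O:8])[O:6][C@@:3](C)(C(F)(F)F)[O:10]1`. The ketene ester brings the chain O10, C9, C2, C4 to the new ring, and the ketone brings C3 and O6. Two bonds form: O10-C3 joins the ester oxygen to the ketone carbon, and C4-O6 joins the ketone oxygen to the ketene carbon. These two links close the chain into a ring of six atoms.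

The drawing shows no bond that breaks outright, and no atom is lost. The changes among the old bonds are changes of order. C3-O6 drops to a single bond, and O10-C9 drops to a single bond. C2-C4 also drops to a single bond, while C9-C2 rises to a double bond. The ring of the product therefore holds one carbon-carbon double bond, between C9 and C2.

The isopropoxy group stays on C9, which now carries O10, C2 and that group. O8 is drawn doubly bonded to C4 on both sides of the arrow, so C4 is a carbonyl carbon in the ring and carries O6 and C2 as well. C3 ends up between two ring oxygens, O6 and O10, and keeps its methyl group and its trifluoromethyl group. These are four different groups on one carbon, and the product is drawn with one configuration at C3. None of the bonds inside the isopropoxy, methyl or trifluoromethyl groups changes in the step.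

At B3LYP-D3(BJ)/def2-SVP in the gas phase: electronic energies, counted from the complex of the two partners; a bond's progress is the share made of its change in Wiberg bond order between the path's two ends. The barrier comes to 7.8 kcal/mol, the reaction energy to -11.8 kcal/mol. At the saddle point O10-C3 measures 1.94 Å (bond order 0.31) and C4-O6 measures 1.94 Å (bond order 0.30). At the saddle point the two forming bonds have come 34% of their way on the mean; its class, 91 steps computed alike, has a median of 24%, with eight of ten from 21% to 31%: this step lies over the upper end of that span. Halved at the median of their reaction energies, -23.1 kcal/mol, these steps show a median of 23% at the saddle points of the more downhill half and of 27% in the other half: in this class the bonds have come less far at the saddle points of the more downhill steps; this step is of the less downhill half. Beside two other classes computed alike, from the most downhill on, each with its median reaction energy and the median of how far the bonds have come at its saddle points: an addition of a singlet carbene to an alkyne (a cyclopropene forms), 83 steps: -66.5 kcal/mol, 25%; this step's class, 91 steps: -23.1 kcal/mol, 24%; a 1,3-shift of a silyl group from nitrogen to oxygen, 75 steps: +4.7 kcal/mol, 50%. Eight of ten or more of the steps of this step's class keep within 7 points of its median; allow for as much on a next step of the class; less far the more downhill that next step is.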